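The diene `[CH2:4]=[CH:6][C:3](=[CH2:1])C` carries a methyl group on C3, the inner carbon that is doubly bonded to the methylene end C1. C3 is also joined to C6, and C6 is doubly bonded to the other methylene end, C4. The partner `[CH2:9]=[C:2]1CC(=O)OC1=O` is a five-membered cyclic anhydride with a methylene group, C9, outside the ring. C9 is doubly bonded to the ring carbon C2, and C2 sits directly next to one of the two carbonyl groups and next to the ring's own methylene group.

What has to happen to reach `CC1=CCC[C@@]2(CC(=O)OC2=O)C1`? Written with labels, the step is `C[C:3]([CH:6]=[CH2:4])=[CH2:1].O=C1C[C:2](=[CH2:9])C(=O)O1>>C[C:3]1=[CH:6][CH2:4][CH2:9][C@@:2]2(CC(=O)OC2=O)[CH2:1]1`. C4-C9 forms and C1-C2 forms. C4-C6, C3-C1 and C9-C2 each drop to a single bond, while C6-C3 rises to a double bond. C2 stays a member of the anhydride ring and becomes a member of the new carbocycle too, so the product is a spiro compound with C2 as the shared atom. At the saddle point the reacting atoms form a ring of six atoms, and the approach located is the exo one.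

At which level were the structures found? The saddle point and the minima on both sides of it were optimised at B3LYP-D3(BJ)/def2-SVP in the gas phase. Each of the other levels is a single point on those geometries.

How high is the barrier, and by how much does the number differ between these levels? A convention comes before any energy: what follows is electronic energy at B3LYP-D3(BJ)/def2-SVP in the gas phase wherever nothing else is named, with each barrier counted from the separated molecules.

Which shift belongs to each of the other levels, taken by name? For the second hybrid with the same basis set, in electronic energy in the gas phase, the change from B3LYP-D3(BJ)/def2-SVP to PBE0-D3(BJ)/def2-SVP//B3LYP-D3(BJ)/def2-SVP lowers the barrier, counted from the separated molecules, by 2.0 kcal/mol. Next, in electronic energy in the gas phase, the change from B3LYP-D3(BJ)/def2-SVP to M06-2X/6-31G(d)//B3LYP-D3(BJ)/def2-SVP raises the barrier, counted from the separated molecules, by 2.9 kcal/mol.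

What of the three range-separated levels? With the geometry's own basis set, in electronic energy in the gas phase, the change from B3LYP-D3(BJ)/def2-SVP to ωB97X-D/def2-SVP//B3LYP-D3(BJ)/def2-SVP raises the barrier, counted from the separated molecules, by 4.1 kcal/mol. With the other basis set under that name, in electronic energy in the gas phase, the change from B3LYP-D3(BJ)/def2-SVP to ωB97X-D/6-311+G(d,p)//B3LYP-D3(BJ)/def2-SVP raises the barrier, counted from the separated molecules, by 5.7 kcal/mol. For the remaining level, in electronic energy in the gas phase, the change from B3LYP-D3(BJ)/def2-SVP to ωB97M-V/def2-TZVP//B3LYP-D3(BJ)/def2-SVP raises the barrier, counted from the separated molecules, by 7.0 kcal/mol.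

Which barriers stand behind these shifts? In full, on the geometries optimised at B3LYP-D3(BJ)/def2-SVP, the saddle point's and those of the minima on both sides, the barrier in electronic energy above the separated molecules in the gas phase comes to 9.8 kcal/mol at B3LYP-D3(BJ)/def2-SVP, 12.7 kcal/mol at M06-2X/6-31G(d), 7.8 kcal/mol at PBE0-D3(BJ)/def2-SVP, 16.8 kcal/mol at ωB97M-V/def2-TZVP, 15.5 kcal/mol at ωB97X-D/6-311+G(d,p) and 13.9 kcal/mol at ωB97X-D/def2-SVP.

What is the energy of the spiro product against the two separate reactants? The geometry's own level yields a reaction energy in electronic energy between the separate, relaxed molecules of the two sides at B3LYP-D3(BJ)/def2-SVP in the gas phase that comes to -47.3 kcal/mol. The single points begin with a reaction energy in electronic energy between the separate, relaxed molecules of the two sides at PBE0-D3(BJ)/def2-SVP//B3LYP-D3(BJ)/def2-SVP in the gas phase that comes to -57.8 kcal/mol. Then comes a reaction energy in electronic energy between the separate, relaxed molecules of the two sides at M06-2X/6-31G(d)//B3LYP-D3(BJ)/def2-SVP in the gas phase that comes to -52.7 kcal/mol. After it stands a reaction energy in electronic energy between the separate, relaxed molecules of the two sides at ωB97X-D/def2-SVP//B3LYP-D3(BJ)/def2-SVP in the gas phase that comes to -55.3 kcal/mol. The next entry is a reaction energy in electronic energy between the separate, relaxed molecules of the two sides at ωB97X-D/6-311+G(d,p)//B3LYP-D3(BJ)/def2-SVP in the gas phase that comes to -50.2 kcal/mol. The series closes with a reaction energy in electronic energy between the separate, relaxed molecules of the two sides at ωB97M-V/def2-TZVP//B3LYP-D3(BJ)/def2-SVP in the gas phase that comes to -48.5 kcal/mol.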